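`FC(F)c1cc[c:4]([N:3]=[N+:7]=[N-:9])[n:8]c1`

In this case the azido group sits on C4 of a pyridine ring, and the ring nitrogen N8 stands directly next to C4. The difluoromethyl group stands on the ring carbon opposite C4, and one ring carbon lies between that carbon and N8. None of its atoms takes part in the bonds that change. The reaction as drawn is `FC(F)c1cc[c:4]([N:3]=[N+:7]=[N-:9])[n:8]c1>>FC(F)c1cc[c:4]2[n:3][n:7][n:9][n:8]2c1`.

The reactant is drawn with a chain of three nitrogens on C4: N3 is bonded to C4 and to N7, N7 is bonded to N3 and to N9, and the terminal N9 is bonded to N7 alone. The formal charges sit on that chain, a positive one on N7 and a negative one on N9. N8 is bonded to C4 and to one ring carbon, and it bears no formal charge. In the product N9 is bonded to N8, so N8-N9 forms. Nothing enters or leaves: reactant and product hold the same atoms, and this is a ring closure within one molecule.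

The product is drawn with a five-membered ring fused to the six-membered one, and the two rings share the atoms C4 and N8. Walking round the new ring gives C4, N3, N7, N9, N8 and back to C4: one carbon and four nitrogens, a tetrazole. The formal charges of the reactant are gone from the drawing of the product. C4-N3, a single bond in the reactant as drawn, gains double-bond character in the product, where it stands inside the new ring.

What, then, does the closure cost?

Energies are electronic, at B3LYP-D3(BJ)/def2-SVP; the barrier is counted from the minimum at the reactant end of the path; each number in a solvent rests on single points at the gas-phase geometries and is set against the gas phase; 0.5 kcal/mol or less counts as about the same. The calculation finds a barrier of 20.9 kcal/mol in the gas phase for this ring closure. The conductor-like model lowers the barrier by 1.4 kcal/mol in acetonitrile and lowers it by 0.7 kcal/mol in toluene. SMD lowers the barrier by 2.3 kcal/mol in acetonitrile and lowers it by 1.3 kcal/mol in toluene. For acetonitrile SMD leaves the barrier 0.9 kcal/mol below the conductor-like model's, the larger of the two gaps between the models. Charges are IAO charges. The labelled atoms are C4, the ring carbon that bears the azido group, the ring nitrogen N8 and the three chain nitrogens N3, N7 and N9; at them N8-N9 forms, C4-N3 gains double-bond character and N7-N9 changes its bond order. The labelled atoms bear 0.38 e less charge, whatever its sign, at the transition state than at the reactant end of the path. Of every 100 steps computed alike whose labelled atoms bear over 0.10 e less charge, signs aside, at the transition state, acetonitrile in the conductor-like model lowers the barrier in 31, leaves it about the same in 36 and raises it in 33: this step is one of the 31 with the lower barrier; in SMD acetonitrile lowers this step's barrier.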